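I start with what sits on the reacting atoms in `c1ccc(-[c:1]2nc[cH:3][n:4][n:5]2)cc1.CC[C:7]#[CH:8]>>CC[c:7]1[c:1](-c2ccccc2)nc[cH:3][cH:8]1.[N:4]#[N:5]`. C1 bears the phenyl group. Its ring neighbours are N5 and an unlabelled ring nitrogen. C3 bears a hydrogen, and N4 is its neighbour. C7 bears the ethyl group. C8 bears a hydrogen. The ring of `c1ccc(-[c:1]2nc[cH:3][n:4][n:5]2)cc1` has six atoms, three of them nitrogen. I commit to the bookkeeping. Two bonds form: C1-C7 and C3-C8. Two bonds break: C1-N5 and N4-C3. N4 and N5 leave as `N#N`, and `CCc1cccnc1-c1ccccc1` stays behind.

The step drawn here, read from left to right, is a Diels-Alder reaction of a triazine or pyridazine with an alkyne in which dinitrogen leaves in the same kinetic step.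

From the saddle point the path followed at this level leads down to the aromatic ring and N2 and passes the bicyclic adduct's geometry without stopping at a minimum.

Now for what one would expect from these structures. The forecaster reasoned that C1-C7 and C3-C8 would come into place first. It reasoned that the bridging dinitrogen unit would then be expelled downhill. That should give one transition state and two stages on the path through it. The forecaster expected an early saddle point. It pictured the new carbon-carbon bonds only partly made there, and it pictured the carbon-nitrogen bonds still nearly intact. The forecaster expected C1-N5 to break ahead of N4-C3. It reasoned that the phenyl group on C1 would stabilize the electron deficiency developing there. N4-C3 would go as the dinitrogen unit departs. The forecaster judged the ring a good electron-poor partner. It judged the alkyne an unactivated partner with no strong polarization to pair with the ring. The forecaster reasoned that the barrier would follow from that pairing.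

I fix my terms here. Energies are given in electronic energy at B3LYP-D3(BJ)/def2-SVP in the gas phase, unless something else is named, and a barrier is counted from the complex of the two partners. Charges are IAO charges and bond orders are Wiberg bond orders in the IAO basis.

Now I watch C1-C7 and C3-C8, with C1-N5 and N4-C3 beside them. At 1% of the stretch of the path in which the bonds change the electronic energy at B3LYP-D3(BJ)/def2-SVP in the gas phase is 16.8 kcal/mol above the complex of the two partners, with C1-C7 at 2.64 Å (bond order 0.07), C3-C8 at 2.38 Å (0.11), C1-N5 at 1.36 Å (1.34), N4-C3 at 1.34 Å (1.41).

Where does the transition state lie? The transition state comes at 15% of the stretch of the path in which the bonds change.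

The calculation puts the climb at a 28.3 kcal/mol barrier in electronic energy above the complex of the two partners at ωB97M-V/def2-TZVP//B3LYP-D3(BJ)/def2-SVP in the gas phase. Beside it stands a 25.4 kcal/mol barrier in electronic energy above the complex of the two partners at B3LYP-D3(BJ)/def2-SVP in the gas phase. The blind forecast of 27.0 kcal/mol for the barrier in electronic energy above the complex of the two partners at B3LYP-D3(BJ)/def2-SVP in the gas phase came out 1.6 kcal/mol too high, which counts as a hit.

How far have the bonds come at that saddle point? The blind forecast that the transition state would be early holds: judged by how far the bond changes have come at the transition state, 20% on average (under 40% early, over 60% late), the transition state is early; the per cent of the stretch says where it lies on the way, which is another measure.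

Now the shape of the path. The blind forecast that the path would run in two stages holds: the path runs in two stages through a single transition state, with no minimum between them.

Do the bonds change together or one after the other? Along the path C3-C8 changes before C1-N5.

The two breaking bonds come next. The blind forecast that C1-N5 would change before N4-C3 along the path does not hold: along the path N4-C3 and C1-N5 change together.

I look at C1-N5 and N4-C3 once more, beside C1-C7 and C3-C8. At 100% of the stretch of the path in which the bonds change the electronic energy at B3LYP-D3(BJ)/def2-SVP in the gas phase is 59.6 kcal/mol below the complex of the two partners, with C1-C7 at 1.42 Å (bond order 1.27), C3-C8 at 1.41 Å (1.38), C1-N5 at 2.29 Å (0.09), N4-C3 at 2.37 Å (0.08). At 100% of that stretch the path is not yet at its end: the energy there lies 29.0 kcal/mol above the minimum at the product end of the path. The whole step comes out at a -88.6 kcal/mol reaction energy in electronic energy between the minima at the two ends of the path at B3LYP-D3(BJ)/def2-SVP in the gas phase.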